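`C[CH:8]=[C:7]=O.CC(C)(C)OC[CH:9]=[O:5]`

C8-C9 and C7-O5 are the bonds that form, and C8-C7 and C9-O5 are the bonds that drop to a single bond, in this reaction: `C[CH:8]=[C:7]=O.CC(C)(C)OC[CH:9]=[O:5]>>CC(C)(C)OC[C@@H:9]1[C@H:8](C)[C:7](=O)[O:5]1`. As drawn, from left to right, this step is a [2+2] cycloaddition of a ketene with a carbonyl compound to a beta-lactone.

The left-hand partner is methylketene. Its carbon C7 carries a double bond to C8 on one side and a double bond to its own oxygen on the other, and it bears no hydrogen. C8 bears one hydrogen and the methyl group. The other partner is an aldehyde, tert-butoxyacetaldehyde. Its carbonyl carbon C9 bears one hydrogen and a methylene group, and O5 is the carbonyl oxygen. The methylene group leads on to an ether oxygen, and that oxygen carries a tert-butyl group. The ether oxygen and the tert-butyl group take part in none of the bond changes as drawn. The ketene's own oxygen stays out of the list of changes too: it is doubly bonded to C7 on both sides of the arrow.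

Each partner brings two neighbouring reacting atoms, C8 and C7 from the ketene, C9 and O5 from the aldehyde. The carbon C8 meets the carbon C9, and the oxygen O5 meets the ketene carbon C7. New in the product is a four-membered ring of C7, C8, C9 and O5, with one oxygen and three carbons. C7 is now a ring carbonyl carbon. C8 bears the methyl group and a hydrogen, C9 a hydrogen and the tert-butoxymethyl side chain, and both are drawn as stereocentres with a defined configuration.

The geometries come from B3LYP-D3(BJ)/def2-SVP; the barriers, electronic energies in the gas phase, count from the separated molecules. The barrier of this step: 23.1 kcal/mol at M06-2X/def2-TZVP; 21.8 kcal/mol at ωB97M-V/def2-TZVP; the move, -1.3 kcal/mol. Of its class 357 steps are computed alike: for them that move has a median of -0.9 kcal/mol, and eight of ten lie between -1.3 kcal/mol and 0.0 kcal/mol: this step lies at the lower edge of that span. In eight of ten or more of these steps the class's median, added to the barrier at M06-2X/def2-TZVP, gave the barrier at ωB97M-V/def2-TZVP to within 0.9 kcal/mol: on a next step of the class computed alike allow for that much. This step's own sum, 22.2 kcal/mol, misses its barrier at ωB97M-V/def2-TZVP by 0.4 kcal/mol: within the allowance.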